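`[c:1]1(-[c:6]2[n:8](nc[n:4]2)[CH3:7])[c:9](O[c:3]2ccc(cc2C#N)S(Nc2sccn2)(=O)=O)ccc([cH:5]1)Cl`

Every bond stays. All the rings stay whole, the ether oxygen stays on C9, the chlorine stays beside C5, and the sulfonamide arm on the outer benzene ring goes along for the ride. Here is the molecule. `[c:1]1(-[c:6]2[n:8](nc[n:4]2)[CH3:7])[c:9](O[c:3]2ccc(cc2C#N)S(Nc2sccn2)(=O)=O)ccc([cH:5]1)Cl` I look for what moves. It is C6-C1, the bond from the central benzene ring to the five-membered ring. The step is the passage of two joined aromatic rings through a common plane. I take my numbers from a single source. Both energies and geometries stem from the neural network potential OrbMol v2.

The forecaster began with the flat form, where the methyl group on N8 pressed against H5 on C5, a real but moderate clash eased by the wide exterior angles of the five-membered ring and by some splaying of the bonds. On the other edge it set N4 against the ether oxygen on C9, with little crowding but a clear repulsion between two electron-rich atoms, and it reckoned that the aryl group on that oxygen could swing away and add little. Conjugation between the rings, it judged, paid back only part of this cost. It therefore took the start to be strongly twisted, somewhat beyond a typical biaryl with a single ortho group. It then treated this passage, with methyl facing hydrogen and not oxygen, as the kinder route and gave it a modest barrier. It built that barrier by adding the share from the methyl contact to the share from the nitrogen-oxygen repulsion.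

Now the calculation. Around C6-C1, C9 bears an ether oxygen, C5 bears a hydrogen, N8 bears a methyl group and N4 is bare. Which atoms meet in the passage? In the flat form N8 lines up with C5, and N4 with C9. How far does the bond turn? At the saddle point the twist about C6-C1 comes to 3°; it is about 55° in the form it leaves and about 70° in the form it reaches. And the forecaster's opening angle? On the twist at the start the forecaster said 58°, which is about 3° too wide. I check both edges next. Where N8 passes C5, H7···H5 closes to 2.09 Å at the saddle. On the edge where N4 faces C9, the closest contact at the transition state is N4···C3 at 2.73 Å. The frame comes after that. C6-C1 moves from 1.47 Å in the form it leaves to 1.48 Å at the transition state and to 1.48 Å in the form it reaches. The angle N4-C6-C1 runs from 126° through 124° in the transition structure to 127°. Now the cost. Counting starts at the starting form, in gas-phase electronic energy, unless noted. I find a climb of 6.2 kcal/mol in electronic energy to the saddle point, beside a free energy barrier of 7.8 kcal/mol at 298 K (low modes after Grimme). One initial conformer underlies the barrier. I hold the forecaster's sum against that. The guess for the barrier in electronic energy, 6.0 kcal/mol, was 0.2 kcal/mol too low. The reference behind these figures is worth naming. The potential imitates ωB97M-V in def2-TZVPD. Where does the step end? The end lies at 0.4 kcal/mol in electronic energy against the start, which counts as level. The free energy of the step at 298 K comes to 0.5 kcal/mol. I stop at this passage. The passage with N8 facing C9 was not computed.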